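`C[CH:8]=[C:6](O)O.N[CH:5]=[O:3]`

Which bonds have to be made and broken between C5, O3, C6 and C8 in `C[CH:8]=[C:6](O)O.N[CH:5]=[O:3]>>C[CH:8]1[O:3][CH:5](N)[C:6]1(O)O`? The class of this step gathers steps that start from two molecules, drawn from a public data set and recomputed alike, in each of which, as here, a carbon-carbon bond forms, a carbon-oxygen bond forms, a carbon-carbon double bond becomes a single bond and a carbon-oxygen double bond becomes a single bond. Membership goes by the changing bonds and by which of them share an atom, not by what else the molecules bear; the largest member has 10 non-hydrogen atoms. Here the new bonds are C6-C5 and C8-O3. C6-C8 drops to a single bond, and C5-O3 drops to a single bond. Nothing is cut outright, and both molecules are neutral as drawn. One partner, `C[CH:8]=[C:6](O)O`, is an enediol with both hydroxyl groups on the same carbon. C6 is that carbon, and its double bond runs to C8, which carries a methyl group and one hydrogen. The other partner, `N[CH:5]=[O:3]`, is formamide. C5 is its carbonyl carbon and carries an amino group and one hydrogen, while O3 is the carbonyl oxygen, bonded to C5 alone. At the saddle point C5, O3, C8 and C6 make up a ring of four atoms. The product `C[CH:8]1[O:3][CH:5](N)[C:6]1(O)O` is an oxetane, with a new four-membered ring of three carbons and one oxygen. C6 is now a ring carbon bearing two hydroxyl groups and no hydrogen. C5 bears the amino group, its hydrogen and the ring oxygen O3, and C8 bears the methyl group, its hydrogen and that same oxygen. Geometries from B3LYP-D3(BJ)/def2-SVP; on them electronic energies in the gas phase, barriers from the separated molecules. Between M06-2X/def2-TZVP and ωB97M-V/def2-TZVP this step's barrier moves by -1.9 kcal/mol: from 62.9 kcal/mol to 61.0 kcal/mol. For that change the class's median is -1.5 kcal/mol over 193 steps computed alike; eight of ten lie between -2.3 kcal/mol and -0.9 kcal/mol; this step lies inside that span. Take the barrier at M06-2X/def2-TZVP of a next step computed alike and add the median of its class; the barrier at ωB97M-V/def2-TZVP should lie within 0.8 kcal/mol of that: of the steps counted, eight of ten or more bear that out. This step's own barriers, 62.9 kcal/mol at M06-2X/def2-TZVP and 61.0 kcal/mol at ωB97M-V/def2-TZVP, differ by 1.9 kcal/mol; adding the median gives 61.4 kcal/mol and leaves 0.4 kcal/mol: within the allowance. The 193 steps counted include this step.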